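I begin with the drawing. `CO[C@H]1OC(=O)[C@H](C)[C@@H]2[C@@H]1[C@@H](CO)C[C@@H]2[OH:3].CC(C)[C:4](=O)[n+:8]1ccc(N2CCCC2)cc1.C[C:1](=O)[O-:9]>>CO[C@H]1OC(=O)[C@H](C)[C@@H]2[C@@H]1[C@@H](CO)C[C@@H]2[O:3][C:4](=O)C(C)C.C[C:1](=O)[OH:9].c1c[n:8]ccc1N1CCCC1`. I read the left side. The substrate has a six-membered ring holding an ester group, fused to a five-membered ring. O3 is the hydroxyl oxygen on that five-membered ring, and H3 is its hydrogen. A hydroxymethyl group stands elsewhere on the substrate and is drawn unchanged. In the isobutyryl pyrrolidinopyridinium, the carbonyl carbon C4 is bonded to N8, the positively charged nitrogen of a pyridine ring that bears a pyrrolidine ring. The acetate has its negative charge drawn on O9. Now the right side. O3 carries the isobutyryl group as an ester, O9 carries the former H3, and N8 is a neutral pyridine nitrogen. I commit to that reading: O3-C4 and H3-O9 form, while C4-N8 and O3-H3 break.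

The change drawn is an acyl transfer from an acyl pyridinium ion to an alcohol, with a carboxylate taking the proton.

The forecaster saw the drawings, the bonds that change, the method and what was asked, but no number. The forecaster reasoned that acetate would be a very strong base in the gas phase. It expected O9 to pull hard on H3 as O3 approached C4. That pull should make O3 alkoxide-like and should ease the attack. The forecaster reasoned that the pyrrolidino donor would make C4 less electrophilic. It also expected a cost from the branched isobutyryl group and the secondary carbinol. The forecaster judged the barrier a balance of that help and those costs. The forecaster reasoned that O3-C4 should be long relative to a finished bond, since the ion pair was stabilised and C4 was hindered. It thought attack and deprotonation would be coupled, with H3 in flight and O3-H3 stretched.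

Now to the calculation. The neural network potential OrbMol v2 produced both geometries and energies. The potential was built to copy ωB97M-V with def2-TZVPD. A small network taught on related steps at the potential's target DFT level corrected the electronic energies. Values are gas-phase electronic energy, measured from the path's first minimum; at the start of the path the molecules lie together as one complex.

I take the overall energy of the step. The two sides differ by a -17.9 kcal/mol reaction energy from the first minimum to the last, where the products stay together as one complex. Now the climb. This step has a barrier of 5.3 kcal/mol. The blind forecast of 11.0 kcal/mol for the barrier came out 5.7 kcal/mol too high. Just one starting conformer and arrangement of the partners was followed.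

Next I look at the bonds. The bond orders are Wiberg's, taken from GFN2-xTB.

The ester product gives me a yardstick, an O3-C4 distance of 1.37 Å at the path's end. The transition state shows O3-C4 measuring 2.01 Å at the saddle and a bond order of 0.28 for O3-C4. The guess of 1.75 Å for O3-C4 ended up 0.26 Å too short.

Now the bond to the pyridine. I read a C4-N8 distance of 1.49 Å at the path's start. Against that stands a C4-N8 distance of 1.53 Å in the transition state, with a bond order of 0.83 for C4-N8.

I turn to the acetate. The acid product gives H3-O9 of length 0.98 Å at the product end of the path. The transition state has H3-O9 at 1.20 Å in the transition structure and a bond order of 0.44 for H3-O9. Inside the acetate I also note a bond order of 1.32 for C1-O9.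

One bond remains, the hydroxyl bond of the substrate. I read an O3-H3 distance of 1.01 Å at the path's reactant end. The transition state has O3-H3 measuring 1.21 Å in the transition state and a bond order of 0.38 for O3-H3. The guess of 1.20 Å for O3-H3 was 0.01 Å too short. Electronic energies hold no zero-point energy, while a hydrogen moves in this step. The path ends with the pyridine off the carbon, and a shallow adduct in between cannot be ruled out at the reference level.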